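`CC[C:4](CC=O)([CH2:1]C)[Se@:2](C)=[O:5]`

C4 carries selenium and three carbon arms, two ethyl groups and a methylene arm ending in an aldehyde, and Se2 carries a methyl group and O5, all of it in this drawing: `CC[C:4](CC=O)([CH2:1]C)[Se@:2](C)=[O:5]>>CC/[C:4](CC=O)=[CH:1]\C.C[Se:2][OH:5]`.

As drawn, from left to right, this step is a selenoxide syn elimination.

The reactant `CC[C:4]([CH2:1]C)(CC=O)[Se@:2](C)=[O:5]` is one molecule, an aldehyde whose beta carbon, C4, holds the selenoxide group. C4 has no hydrogen of its own, and the three carbons bound to it besides selenium are all methylene carbons with hydrogens on them. C1 is the labelled one of these: it belongs to one of the ethyl groups and bears that group's methyl, H1 and one further hydrogen. Se2 is drawn as a stereocentre, with O5 doubly bound to it.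

The H1-C1 bond breaks and the H1-O5 bond forms. C4-Se2 breaks in the same step, and C1-C4 rises to a double bond. In the new alkene `C/[CH:1]=[C:4](\CC)CC=O`, C1 bears its methyl group and one hydrogen, C4 bears an ethyl group and the aldehyde arm, and the methyl on C1 is drawn cis to the ethyl on C4. The other product, `C[Se:2][OH:5]`, is methaneselenenic acid: Se2 bears its methyl group and O5, now singly bound, and O5 bears the former H1.

In the steps of this class one molecule passes through the saddle point; either barrier is a height above the reactant at its lowest located minimum; energies, harmonic frequencies and geometries are from B3LYP-D3(BJ)/def2-SVP, the gas ideal, 1 atm, 298.15 K. The Gibbs free energy of activation is the electronic barrier plus the changes in zero-point energy and thermal enthalpy, plus the entropy term, which is minus the temperature times the change in entropy. The electronic barrier of this step, 17.0 kcal/mol, becomes 14.1 kcal/mol in free energy: the correction amounts to -2.9 kcal/mol. 158 of this class's steps give a median correction of -3.6 kcal/mol; their middle four fifths span -4.4 kcal/mol to -2.9 kcal/mol; the step told here lies at the upper end of that range. The class's lesson for a further step: electronic barrier less 3.6 kcal/mol for the barrier in free energy; a margin of 0.8 kcal/mol covered at least four in five counted steps. What the median correction gives here, 13.4 kcal/mol, misses the computed 14.1 kcal/mol by 0.7 kcal/mol: inside the margin. On the same geometries the more reliable ωB97M-V/def2-TZVP gives this step an electronic barrier of 25.5 kcal/mol.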